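`[CH3:8][OH:7].COc1cccc([C:3](C(F)F)=[O:9])c1>>[CH2:8]=[O:7].COc1cccc([C@H:3](C(F)F)[OH:9])c1`

`[CH3:8][OH:7].FC(F)[C:3](C1CCCC1)=[O:9]>>[CH2:8]=[O:7].FC(F)[C@@H:3](C1CCCC1)[OH:9]`

One class holds both reactions shown: taken from left to right as drawn, either one is an uncatalysed transfer of two hydrogens from an alcohol to a carbonyl group. Both reactions have methanol on the left-hand side and formaldehyde on the right-hand side. In both, the partner of methanol is a ketone whose carbonyl carbon, C3, is double-bonded to O9 and carries a difluoromethyl group. The partner of formaldehyde on the right-hand side is a secondary alcohol, in which C3 carries the former H8 and the hydroxyl oxygen O9 carries the former H7. The bond changes are common to both reactions. H8-C3 and H7-O9 are new bonds on the right-hand side, while H8-C8 and O7-H7, both in methanol on the left-hand side, are gone. C3-O9 drops to a single bond, and C8-O7 rises to a double bond, the carbon-oxygen bond of formaldehyde. One group is changed from one member to the other: the ring substituent of the ketone and of the alcohol. In the 3-methoxyphenyl member it is a benzene ring bearing a methoxy group; in the cyclopentyl member it is a saturated ring of five carbons. On both sides of each reaction, this group sits directly on C3, an atom whose bonds change, and is attached through one ring carbon. The methoxy group of the 3-methoxyphenyl member stands further off, two ring bonds from that point of attachment.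

Reaction energies are ranked with their signs, the more negative being the lower, and not ranked at 1.0 kcal/mol or less apart; a reaction energy is, for both members, the difference between the separate, relaxed molecules of the two sides, left-hand side subtracted from right-hand side; neither the kind of energy nor the level changes: each number is an electronic reaction energy at B3LYP-D3(BJ)/def2-SVP; reactants and products keep their gas-phase structures, and the solvent model is applied to these in a single-point calculation. Taken in the gas phase, the reaction energy is 4.6 kcal/mol in the 3-methoxyphenyl member's case and 2.6 kcal/mol in the cyclopentyl member's; the difference comes to 2.0 kcal/mol, and the lower value belongs to the cyclopentyl member. The 3-methoxyphenyl member has a reaction energy of 4.5 kcal/mol in a conductor-like polarizable continuum model of toluene, the cyclopentyl member one of 2.4 kcal/mol; the difference comes to 2.1 kcal/mol, and the lower value belongs to the cyclopentyl member. The difference, the cyclopentyl member's reaction energy less the 3-methoxyphenyl member's, is what a formal exchange would cost or give: the cyclopentyl member's reaction forwards together with the 3-methoxyphenyl member's backwards. As the medium changes, the 3-methoxyphenyl member's reaction energy shifts by -0.1 kcal/mol, the cyclopentyl member's by -0.2 kcal/mol; the difference reads -2.0 kcal/mol in the gas phase and -2.1 kcal/mol in the conductor-like model of toluene and so changes by 0.1 kcal/mol. From 215 reactions of this class 242 pairs were formed and counted: by size, reaction energies shift by 0.5 kcal/mol in the median and differences change by 0.3 kcal/mol; eight in ten differences change by no more than 0.6 kcal/mol; a lower member is named in the gas phase in 153 pairs; in the conductor-like model of toluene that member stays lower in 146, gives way in none, and the call is too close in 7; that count includes this pair. Given a further pair from this class, no correction is applied: the difference in the gas phase is taken over in the conductor-like model of toluene, and eight times out of ten that misses by 0.6 kcal/mol or less; of the 153 ranked pairs the ranking survives in 146; single reaction energies are shifted more, but less than twice as much: 0.5 kcal/mol against 0.3 kcal/mol in the median; what is measured is the change of medium, not the error of the continuum model. Carried over unchanged, this pair's difference would be off by 0.1 kcal/mol, within the 0.6 kcal/mol allowed; and the cyclopentyl member keeps the lower reaction energy from the gas phase to the conductor-like model of toluene.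

How often such an estimate holds was counted on some computed cases of the class; for further cases it may hold less often.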